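The forecaster pictured a bicyclic skeleton collapsing on seeing this drawing: `N#C[C:1]1=[C:8](c2cccc(F)c2)[C@H:5]2O[C@@H:7]1[CH:2]=[CH:3]2>>N#C[c:1]1[c:8](-c2cccc(F)c2)[cH:5]o[cH:7]1.[CH:3]#[CH:2]`.

The step drawn here, read from left to right, is a retro-Diels-Alder loss of an alkyne from a 7-oxanorbornadiene to a furan.

What does the drawing itself say? In the reactant `N#C[C:1]1=[C:8](c2cccc(F)c2)[C@@H:5]2[CH:3]=[CH:2][C@H:7]1O2` an oxygen bridges C5 and C7, and two carbon bridges join the same atoms: C8 and C1 on one side, C3 and C2 on the other. C1 bears the cyano group and C8 bears the fluorophenyl group. Both substituents therefore sit on the side that stays behind, while C2 and C3 carry one hydrogen each and nothing else. C5-C3 and C7-C2 are the two bonds that break. C2 and C3 then leave as `C#C`, and the remaining carbons stay with the oxygen in the furan `N#Cc1cocc1-c1cccc(F)c1`.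

What would this fragmentation cost, and what would its transition state look like? The forecaster judged that forming the furan ring would supply the driving force. It reasoned that acetylene would be a poor partner in the reverse cycloaddition and that the step would be close to thermoneutral. The forecaster thought the cost of stretching two carbon-carbon single bonds at once would set the barrier. It expected the cyano and fluorophenyl groups to stay conjugated and to lower that barrier slightly. It guessed a value for the barrier from these costs.

How would the two bonds share the work? The forecaster reasoned that a plain, unpolarized leaving unit gave little ground for unequal stretching. It expected the two bonds to lengthen almost equally. C7-C2 should be fractionally the longer of the two, because the cyano group should be the better acceptor for pi density developing at C7. The forecaster concluded that a step near thermoneutral should have a central transition state.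

How long are the two breaking bonds in the calculation? The search ends on a saddle point with a single imaginary frequency of 562i cm-1. The optimised reactant has C5-C3 measuring 1.55 Å at the reactant end of the path and C7-C2 measuring 1.55 Å. The structure at the top of the path has C5-C3 measuring 2.18 Å at the transition state. The forecast of 2.20 Å for C5-C3 is 0.02 Å longer than the calculated value and counts as a hit. The partner bond comes out with C7-C2 measuring 2.15 Å. The forecast of 2.24 Å for C7-C2 is 0.09 Å longer than the calculated value and counts as a hit.

The charges are IAO charges and the bond orders are of Wiberg's kind, in the IAO basis, at B3LYP-D3(BJ)/def2-SVP. How far have the bonds come at the top of the path? The two breaking bonds stand with a bond order of 0.37 for C5-C3 at the transition state and a bond order of 0.39 for C7-C2. The departing unit shows a bond order of 2.50 for C2-C3. The carbons that stay in the furan show a bond order of 1.28 for C5-C8, a bond order of 1.25 for C1-C7 and a bond order of 1.38 for C8-C1. C5-C3 has covered 62% of the way to its product bond order, and C7-C2 has covered 60% of the way to its product bond order. On average the two breaking bonds stand at 61% of their change in bond order. The blind forecast that the transition state would be central does not hold: the saddle point is late.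

Does either breaking bond run ahead of the other? C5-C3 and C7-C2 are about equally far along at the transition state, and along the path C5-C3 and C7-C2 change together. Along the path the bonds change in one stage. The calculation adds a synchronicity of 0.98 at the transition state. Within the motion across the saddle point, C5-C3 makes up 48% of the stretching of the two breaking bonds in the imaginary mode, and C7-C2 makes up 52% of the stretching of the two breaking bonds in the imaginary mode.

What happens to the charges on the four carbons at the ends of the breaking bonds? The departing pair starts with C2 with a charge of -0.15 e at the reactant end of the path and reaches C2 with a charge of -0.21 e at the transition state. Its neighbour in that pair has C3 with a charge of -0.16 e at the reactant end of the path and C3 with a charge of -0.21 e at the transition state. On the furan side stand C5 with a charge of 0.08 e at the reactant end of the path and C5 with a charge of 0.05 e at the transition state. The opposite end of the ring has C7 with a charge of 0.09 e at the reactant end of the path and C7 with a charge of 0.07 e at the transition state.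

The energy is the remaining question. Energies are given in electronic energy with zero-point energy at ωB97M-V/def2-TZVP//B3LYP-D3(BJ)/def2-SVP in the gas phase, unless something else is named, and a barrier is counted from the minimum at the reactant end of the path. The whole fragmentation comes with an 11.5 kcal/mol reaction energy in electronic energy with zero-point energy between the minima at the two ends of the path at ωB97M-V/def2-TZVP//B3LYP-D3(BJ)/def2-SVP in the gas phase. At this level and between these minima, the step is more uphill than the nearly thermoneutral one that the forecaster expected.

What does a surrounding continuum do to the climb? Going from the gas phase to a conductor-like polarizable continuum model of acetonitrile at B3LYP-D3(BJ)/def2-SVP, in electronic energy, moves the barrier, counted from the reactant at its lowest located minimum, by 0.1 kcal/mol, which counts as about the same. Going from the gas phase to the SMD (solvation model based on density) continuum model of acetonitrile at B3LYP-D3(BJ)/def2-SVP, in electronic energy, raises the barrier, counted from the reactant at its lowest located minimum, by 1.2 kcal/mol.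

How high is the climb itself? The barrier in electronic energy with zero-point energy above the minimum at the reactant end of the path in the gas phase, always with the saddle point and the minima on both sides as optimised at B3LYP-D3(BJ)/def2-SVP, comes to 36.1 kcal/mol at B3LYP-D3(BJ)/def2-SVP, 38.2 kcal/mol at B3LYP-D3(BJ)/6-31G(d), 36.4 kcal/mol at M06-2X/def2-TZVP, 40.9 kcal/mol at ωB97X-D/def2-TZVP and 39.8 kcal/mol at ωB97M-V/def2-TZVP. The blind forecast of 35.0 kcal/mol for the barrier in electronic energy with zero-point energy above the minimum at the reactant end of the path at ωB97M-V/def2-TZVP//B3LYP-D3(BJ)/def2-SVP in the gas phase lies 4.8 kcal/mol under the calculated value.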